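`C[C:3](=[CH2:8])[CH2:7][S@@:6](C)=[N:2]S(=O)(=O)C1CC1`

Read the drawing first. S6 holds a methyl group, a double bond to N2 and the allylic carbon C7. N2 carries the sulfonyl group, with a cyclopropyl ring on the far side of that group's sulfur. C7 is a methylene joined to C3. C3 carries a methyl group, and C8 is the terminal methylene double-bonded to C3.

The full step: `C[C:3](=[CH2:8])[CH2:7][S@@:6](C)=[N:2]S(=O)(=O)C1CC1>>C[C:3]([CH2:8][N:2](S(=O)(=O)C1CC1)[S:6]C)=[CH2:7]`.

The step drawn here, read from left to right, is a [2,3] rearrangement of an allyl sulfilimine to an N-allyl sulfenamide.

So C8-N2 forms, C7-S6 breaks, C3-C7 rises to a double bond and C8-C3 drops to a single bond. N2 stays bonded to S6 in the product, now by a single bond, and S6 keeps its methyl group.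

What would one expect from these structures alone? The forecaster pictured one cyclic shift that would need no charge separation beyond that of the polarized sulfur-nitrogen bond. It reasoned that the sulfonyl group would leave N2 a good nucleophilic end. The forecaster thought that the methyl group on C3 would make the alkene electron-rich. It argued that a weak allylic carbon-sulfur bond should stretch readily and ease the climb. For the driving force, the forecaster reasoned that the dipolar sulfur-nitrogen double bond would give way to an ordinary sulfur-nitrogen single bond plus a strong new carbon-nitrogen bond. Trading the weak carbon-sulfur bond and the dipolar unit for that new bond should release energy.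

Now the energies. The level is ωB97M-V/def2-TZVP//B3LYP-D3(BJ)/def2-SVP in the gas phase, the energies are given in electronic energy and a barrier is counted from the reactant at its lowest located minimum, unless something else is named.

How high is the saddle point? The calculation gives a barrier that comes to 27.1 kcal/mol above the reactant at its lowest located minimum, in electronic energy at ωB97M-V/def2-TZVP//B3LYP-D3(BJ)/def2-SVP in the gas phase.

The blind forecast of 19.0 kcal/mol for the barrier in electronic energy above the reactant at its lowest located minimum at ωB97M-V/def2-TZVP//B3LYP-D3(BJ)/def2-SVP in the gas phase proved 8.1 kcal/mol too low.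

Next, the same geometries under other levels. With the saddle point and the minima on both sides kept as optimised at B3LYP-D3(BJ)/def2-SVP, the barrier in electronic energy above the reactant at its lowest located minimum in the gas phase comes to 16.5 kcal/mol at B3LYP-D3(BJ)/def2-SVP, 18.5 kcal/mol at B3LYP/6-31G(d), 20.0 kcal/mol at B3LYP-D3(BJ)/def2-TZVP, 23.1 kcal/mol at ωB97X-D/def2-SVP and 27.1 kcal/mol at ωB97M-V/def2-TZVP.

Now each shift against the geometry's own level. In electronic energy in the gas phase, the change from B3LYP-D3(BJ)/def2-SVP to B3LYP/6-31G(d)//B3LYP-D3(BJ)/def2-SVP raises the barrier, counted from the reactant at its lowest located minimum, by 2.0 kcal/mol. Likewise, in electronic energy in the gas phase, the change from B3LYP-D3(BJ)/def2-SVP to B3LYP-D3(BJ)/def2-TZVP//B3LYP-D3(BJ)/def2-SVP raises the barrier, counted from the reactant at its lowest located minimum, by 3.5 kcal/mol. And in electronic energy in the gas phase, the change from B3LYP-D3(BJ)/def2-SVP to ωB97X-D/def2-SVP//B3LYP-D3(BJ)/def2-SVP raises the barrier, counted from the reactant at its lowest located minimum, by 6.6 kcal/mol.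

Where does the step lead? The path ends with a -16.3 kcal/mol reaction energy between the minima at the two ends of the path, in electronic energy at ωB97M-V/def2-TZVP//B3LYP-D3(BJ)/def2-SVP in the gas phase. The same two ends show a -24.0 kcal/mol reaction energy between the minima at the two ends of the path, in electronic energy at B3LYP-D3(BJ)/def2-SVP in the gas phase. The calculation also has a -17.2 kcal/mol reaction energy between the reactant and the product, each at its lowest located minimum, in electronic energy at ωB97M-V/def2-TZVP//B3LYP-D3(BJ)/def2-SVP in the gas phase.

The blind forecast of -22.0 kcal/mol for the reaction energy in electronic energy between the reactant and the product, each at its lowest located minimum at ωB97M-V/def2-TZVP//B3LYP-D3(BJ)/def2-SVP in the gas phase proved 4.8 kcal/mol too low.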